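The bonds to be made and broken are read from the labels on this reaction: `COc1cccc([C:2]2=[CH:5][CH:6]=[CH:4][C@@H:7]2[SiH3:1])c1>>COc1cccc([C@@:2]2([SiH3:1])[CH:5]=[CH:6][CH:4]=[CH:7]2)c1`. As drawn, from left to right, this step is a [1,5]-sigmatropic shift of a silyl group around a cyclopentadiene ring.

At silicon there are two changes: Si1-C7 breaks and Si1-C2 forms. C2 and C7 are neighbours in a five-membered carbon ring. Reading around that ring, the atoms run C2, C5, C6, C4, C7, and back to C2. In the reactant the ring has two double bonds, C2-C5 and C6-C4, and C7 is its one saturated carbon. C7 carries the silyl group, a silicon with three hydrogens, and one hydrogen of its own, and it is a stereocentre as drawn. C2 carries no hydrogen. Its substituent outside the ring is a phenyl ring with a methoxy group in the meta position. C5, C6 and C4 bear one hydrogen each.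

The double bonds of the ring change in the same step. C2-C5 drops to a single bond, and C6-C4 drops to a single bond. C5-C6 rises to a double bond, and C7-C4 rises to a double bond. Every hydrogen stays on the atom that held it in the reactant, and the silicon keeps its three. The aryl group and its methoxy group have no bond on the list of changes.

The product is again a cyclopentadiene, with its saturated carbon now at C2, which bears both the silyl group and the aryl group. C7 is now a double-bonded ring carbon with its one hydrogen.

Barriers from the reactant at its lowest located minimum, in electronic energy, in the gas phase, on geometries optimised at B3LYP-D3(BJ)/def2-SVP. The barrier of this step: 13.9 kcal/mol at M06-2X/def2-TZVP; 14.4 kcal/mol at ωB97M-V/def2-TZVP; the move, +0.5 kcal/mol. Its class, 212 steps computed alike, has a median of +1.0 kcal/mol for that change, with eight of ten from +0.7 kcal/mol to +1.1 kcal/mol: this step lies under the lower end of that span. The barrier at M06-2X/def2-TZVP with the class's median added came within 0.3 kcal/mol of the barrier at ωB97M-V/def2-TZVP in eight of ten or more of these steps: allow for as much on a next step of the class. This step's own sum, 14.9 kcal/mol, misses its barrier at ωB97M-V/def2-TZVP by 0.5 kcal/mol: more than the allowance.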